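`COC(=O)O[c:2]1nc[cH:8][n:3][n:1]1.COCC[C:7]#[CH:6]`

On the left, C2 of the triazine bears a methyl carbonate group through oxygen and has a ring nitrogen on either side, while C8 bears a hydrogen; C7 of the alkyne bears a methoxyethyl chain and C6 bears a hydrogen: `COC(=O)O[c:2]1nc[cH:8][n:3][n:1]1.COCC[C:7]#[CH:6]>>COCC[c:7]1[c:2](OC(=O)OC)nc[cH:8][cH:6]1.[N:3]#[N:1]`. The step drawn here, read from left to right, is a Diels-Alder reaction of a triazine or pyridazine with an alkyne in which dinitrogen leaves in the same kinetic step. From the saddle point the path followed at this level leads down to the aromatic ring and dinitrogen and passes the bicyclic adduct's geometry without stopping at a minimum. The triazine is a six-membered ring of three carbons and three nitrogens. Going round it from C2, the atoms are N1, N3, C8, an unlabelled carbon with its hydrogen, and an unlabelled nitrogen. The alkyne is terminal, with a backbone of four carbons. On the right stand two molecules. One is dinitrogen, made of N1 and N3; the bond between them, a ring bond in the triazine, is the triple bond of dinitrogen. The other is a pyridine, a six-membered ring of five carbons and one nitrogen. Two bonds form: C2-C7 and C8-C6. Two bonds break: C2-N1 and N3-C8. C7-C6, the triple bond of the alkyne, is a ring bond of the pyridine. In that ring, the oxygen-bearing C2 lies between the ring nitrogen and the chain-bearing C7. C6 and C8 are neighbours, each with a hydrogen, and C8 is joined to the unlabelled carbon beside the ring nitrogen. A reaction energy is the difference between the separate, relaxed molecules of the two sides; both levels are run on one set of geometries, from B3LYP-D3(BJ)/def2-SVP; the comparison is of electronic energies in the gas phase. From M06-2X/def2-TZVP to ωB97M-V/def2-TZVP this step's reaction energy goes from -101.7 kcal/mol to -103.4 kcal/mol, a shift of -1.7 kcal/mol. In this class, with 296 steps counted, the median shift is -1.4 kcal/mol, with eight of ten between -1.8 kcal/mol and -0.9 kcal/mol; among those counted, this step lies inside that span. With a further step of this class in hand, take 1.4 kcal/mol off the value at M06-2X/def2-TZVP, and the result estimates that step's reaction energy at ωB97M-V/def2-TZVP, usually to within 0.5 kcal/mol (how far that span reaches from its median); the margin tells how well the one level can stand in for the other in this class, not how accurate either is. Applied to this step, the rule turns -101.7 kcal/mol into -103.1 kcal/mol (less 1.4 kcal/mol); at ωB97M-V/def2-TZVP the calculation gives -103.4 kcal/mol, a gap of 0.3 kcal/mol, inside the margin; the rule aside, 1.7 kcal/mol separates the value at M06-2X/def2-TZVP from the value at ωB97M-V/def2-TZVP.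

How often such an estimate holds was counted on some computed cases of the class; for further cases it may hold less often.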